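A: Start with what the forecaster could see: the two drawn structures, `[N:1]#[C:5][C@H:3]1CCN1` and `[C-]#[N+][C@H]1CCN1`, the list of bonds that change, and the method to be used. It had no length, no charge and no energy from the calculation.

B: And the structures say what, read plainly?

A: The cyano group hangs on C3, the ring carbon next to the nitrogen of the four-membered ring. C5-C3 breaks. N1-C3 forms. The group turns round on its anchor, and the three reacting atoms make a ring of three at the saddle point.

B: How did the forecaster get from there to its guesses?

A: The forecaster pictured C3 as an incipient cation held against a cyanide anion. It reasoned that the lone pair on the neighbouring ring nitrogen should support that positive charge, so the crossing should be cheaper than in a plain alkyl nitrile. It expected both partial bonds to be stretched for the same reason. The forecaster thought the small ring would hinder flattening at C3, and it expected that to take back part of the help.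

B: And the position of the transition state?

A: The forecaster judged the isonitrile to be the less stable isomer, so it expected a late transition state. For the barrier, it weighed the expected cost of breaking the bond to the cyano carbon against the relief that the nitrogen should bring.

B: Then the geometry. What does the saddle point look like?

A: The calculation gives 2.36 Å for N1-C3 and 2.29 Å for C5-C3 at the transition state. For reference it gives C5-C3 measuring 1.47 Å at the reactant end of the path and N1-C3 measuring 1.43 Å at the product end of the path.

B: How far have the bonds changed there?

A: A word on definitions: the charges are IAO charges and the bond orders are of Wiberg's kind, in the IAO basis, at B3LYP-D3(BJ)/def2-SVP. The calculation finds that C5-C3 has made 78% of its change in bond order at the transition state, while N1-C3 has made 16% of its change in bond order. On average, the two forming and breaking bonds have made 47% of their change in bond order on average.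

B: Does charge separate between C3 and the migrating group?

A: The calculation puts a charge of 0.14 e on C3, with a charge of -0.28 e on C5 and a charge of -0.38 e on N1.

B: Now the energies. What is the convention?

A: In this account barriers are counted from the minimum at the reactant end of the path; unless something else is named they are given in electronic energy, in the gas phase, at M06-2X/def2-TZVP//B3LYP-D3(BJ)/def2-SVP. The calculation gives a 50.5 kcal/mol barrier in electronic energy above the minimum at the reactant end of the path at M06-2X/def2-TZVP//B3LYP-D3(BJ)/def2-SVP in the gas phase. For the whole step it gives a reaction energy of 16.6 kcal/mol in electronic energy between the minima at the two ends of the path at M06-2X/def2-TZVP//B3LYP-D3(BJ)/def2-SVP in the gas phase.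

B: Then the verdicts, one guess at a time. The barrier?

A: On the height, the blind forecast of 52.0 kcal/mol for the barrier in electronic energy above the minimum at the reactant end of the path at M06-2X/def2-TZVP//B3LYP-D3(BJ)/def2-SVP in the gas phase came out 1.5 kcal/mol too high, which counts as a hit.

B: The position along the path?

A: The blind forecast that the transition state would be late does not hold: the transition state is central.

B: And the two distances?

A: For the forming bond, the blind forecast of 1.95 Å for N1-C3 at the transition state came out 0.41 Å too short. For the breaking bond, the forecast of 1.95 Å for C5-C3 came out 0.34 Å too short.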